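`FC(F)(F)c1cccc([C:8]#[N+:7][O-:6])c1.CC(=O)[C:5]#[CH:1]`

Start with the ring of five atoms in which the bonds change: C8, N7 and O6 in the one molecule, C5 and C1 in the other. Here is the reaction as drawn, and I want you to read it slowly: `FC(F)(F)c1cccc([C:8]#[N+:7][O-:6])c1.CC(=O)[C:5]#[CH:1]>>CC(=O)[c:5]1[c:8](-c2cccc(C(F)(F)F)c2)[n:7][o:6][cH:1]1`. As drawn, from left to right, this step is a 1,3-dipolar cycloaddition of a nitrile oxide to an alkyne.

Take the left-hand side apart with me. One molecule is `[O-:6][N+:7]#[C:8]c1cccc(C(F)(F)F)c1`. You see C8 joined to N7 by a triple bond and N7 joined to O6, with a formal plus on N7 and a formal minus on O6. C8 also carries a benzene ring, and that ring has a trifluoromethyl group meta to C8. The other molecule is `[CH:1]#[C:5]C(C)=O`. Here C5 and C1 share a triple bond; C5 carries an acetyl group and C1 carries a hydrogen.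

Now turn to the right-hand side, `CC(=O)[c:5]1[cH:1][o:6][n:7][c:8]1-c1cccc(C(F)(F)F)c1`. Two bonds form, C8-C5 and O6-C1, and a ring closes through them. Walk round it with your finger: C8, N7, O6, C1, C5, and back to C8. The chain of three atoms has an end at C8 and an end at O6, and the triple bond has an end at C5 and an end at C1, so each end of the chain meets one end of the triple bond. The benzene ring stays on C8, the acetyl group stays on C5, and the hydrogen stays on C1. C8-N7 and C5-C1 are triple bonds on the left, and on the right each of them is a bond inside the new ring.

You need two conventions for the path. Unless something else is named, barriers are counted from the complex of the two partners and given in electronic energy, in the gas phase, at B3LYP-D3(BJ)/def2-SVP. Bond orders are Wiberg bond orders in the IAO basis.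

Take a point on the path. How far apart are C8 and C5, and O6 and C1? 25% into the stretch of the path in which the bonds change, the electronic energy at B3LYP-D3(BJ)/def2-SVP in the gas phase stands at 14.1 kcal/mol above the complex of the two partners; C8-C5 is 2.34 Å long (bond order 0.19), O6-C1 is 2.19 Å long (0.23).

Where does the transition state lie? The transition state is reached at 29% of the stretch of the path in which the bonds change. And is that early or late? Early or late is judged here by the bond orders: on average the two forming bonds have come 20% of their way at the transition state (early under 40%, late over 60%), which makes it early; the place on the way, in per cent of the stretch, is a second measure. How high is it? The calculation gives a 14.3 kcal/mol barrier at B3LYP-D3(BJ)/def2-SVP in the gas phase, in electronic energy, above the complex of the two partners. Right beside it stands a 16.4 kcal/mol barrier at ωB97M-V/def2-TZVP//B3LYP-D3(BJ)/def2-SVP in the gas phase, in electronic energy, above the complex of the two partners. The path runs in one stage.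

Look once more at C8 and C5, and at O6 and C1. 77% into the stretch of the path in which the bonds change, the electronic energy at B3LYP-D3(BJ)/def2-SVP in the gas phase stands at 30.6 kcal/mol below the complex of the two partners; C8-C5 is 1.71 Å long (bond order 0.93), O6-C1 is 1.64 Å long (0.89). At 77% of that stretch the path is not yet at its end: the energy there lies 42.9 kcal/mol above the minimum at the product end of the path. The step carries a reaction energy of -73.5 kcal/mol at B3LYP-D3(BJ)/def2-SVP in the gas phase, in electronic energy, between the minima at the two ends of the path.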